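Bonds to make and break in `CO[B:7](OC)[CH2:8]/[CH:5]=[CH:3]/c1ccccn1>>CO[B:7](OC)[C@H:3](c1ccccn1)[CH:5]=[CH2:8]`: B7-C3 has to form and B7-C8 has to break. The step drawn here, read from left to right, is a 1,3-borotropic shift of an allylboron compound.

Start with the reactant, `CO[B:7]([CH2:8]/[CH:5]=[CH:3]/c1ccccn1)OC`. Boron B7 carries three groups: two methoxy groups, each bonded through its oxygen, and the methylene carbon C8. The molecule is neutral, and no atom in it carries a formal charge. C8 bears two hydrogens and is joined to C5 by a single bond. C5 bears one hydrogen and is joined to C3 by the double bond of the chain, drawn trans, with C8 on one side and the ring on the other. C3 bears one hydrogen and the pyridine ring, attached through the ring carbon next to the ring nitrogen. That ring has six atoms, five carbons and one nitrogen, and it is drawn the same on both sides of the arrow. The methoxy groups also stay as drawn, on B7 throughout.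

Boron stands on one end of the three-carbon chain C8, C5, C3 on the left and on the other end on the right. Two further bonds change in the same step: C8-C5 rises to a double bond and C5-C3 drops to a single bond.

New in the product, `[CH2:8]=[CH:5][C@H:3]([B:7](OC)OC)c1ccccn1`: C3 now bears B7, one hydrogen, the pyridine ring and C5, four different groups, and it is drawn as a stereocentre of one configuration. C8 is now a terminal methylene end.

Geometries from B3LYP-D3(BJ)/def2-SVP; on them electronic energies in the gas phase, barriers from the reactant at its lowest located minimum. This step's barrier reads 39.6 kcal/mol at B3LYP-D3(BJ)/def2-SVP and 42.2 kcal/mol at B3LYP-D3(BJ)/def2-TZVP, a move by +2.6 kcal/mol. Its class, 49 steps computed alike, has a median of +2.2 kcal/mol for that change, with eight of ten from +1.6 kcal/mol to +2.6 kcal/mol: this step lies at the upper edge of that span. In eight of ten or more of these steps the class's median, added to the barrier at B3LYP-D3(BJ)/def2-SVP, gave the barrier at B3LYP-D3(BJ)/def2-TZVP to within 0.6 kcal/mol: on a next step of the class computed alike allow for that much. On this step itself 39.6 kcal/mol with the median added gives 41.8 kcal/mol, 0.4 kcal/mol from the 42.2 kcal/mol at B3LYP-D3(BJ)/def2-TZVP: within that allowance; taken as it is, the barrier at B3LYP-D3(BJ)/def2-SVP misses that at B3LYP-D3(BJ)/def2-TZVP by 2.6 kcal/mol; this step is one of the 49 steps counted.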